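`COC(=O)CC[S:4]C.C1C[CH:3]([Br:5])C1`

Look at the drawing with me, and begin with what sits on the reacting atoms. S4 carries a methyl group on one side. On its other side, two methylene groups lead away to an ester group. The other partner is a ring of four carbons. One of those ring carbons, C3, carries a hydrogen and Br5, and two ring methylene groups flank it. Here is the reaction as drawn: `COC(=O)CC[S:4]C.C1C[CH:3]([Br:5])C1>>COC(=O)CC[S@+:4](C)[CH:3]1CCC1.[Br-:5]`. As drawn, from left to right, this step is a bimolecular alkylation of a sulfide by an alkyl halide to a sulfonium salt. Read the two sides against each other and you see two bonds in play: S4-C3 forms and C3-Br5 breaks. S4 ends up with a positive charge, and Br5 leaves as an anion.

Now take the reasoning a forecaster would bring to these structures. The forecaster reasoned that S4 would be a moderately good nucleophile and that the ester group would pull only mildly on it. The forecaster thought that Br5 would be a good leaving group. It reasoned that the ring would resist the flattening of C3 needed for attack. The forecaster concluded that those three points would set the height of the barrier. The forecaster guessed that C3-Br5 would change before S4-C3 along a somewhat dissociative path. It judged that the transition state would be central. It reasoned that the bonds would change continuously through one transition state and that no hidden intermediate would appear.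

Turn now to the calculation: the level is B3LYP-D3(BJ)/ma-def2-SVP (with p functions on hydrogen) in a conductor-like polarizable continuum model of acetonitrile and the energies are given in electronic energy, unless something else is named; a barrier is counted from the complex of the two partners; the geometries were optimised in that medium too. For the bonds, the bond orders are of Wiberg's kind, in the IAO basis.

Keep your eye on S4-C3 and C3-Br5 as you walk along the path: at 25% of the stretch of the path in which the bonds change the electronic energy at B3LYP-D3(BJ)/ma-def2-SVP (with p functions on hydrogen) in a conductor-like polarizable continuum model of acetonitrile is 14.9 kcal/mol above the complex of the two partners, with S4-C3 at 2.93 Å (bond order 0.08), C3-Br5 at 2.43 Å (0.65).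

Where does the transition state lie? The transition state lies at 49% of the stretch of the path in which the bonds change. On its position by bond order, the blind forecast that the transition state would be central holds: the two forming and breaking bonds have made 47% of their change in bond order at the transition state, on average: by that measure (under 40% early, over 60% late) it is central; where it lies on the way, in per cent of the stretch, is another measure.

How high is it? You get a barrier of 24.9 kcal/mol in electronic energy above the complex of the two partners at ωB97M-V/def2-TZVP//B3LYP-D3(BJ)/ma-def2-SVP (with p functions on hydrogen) in a conductor-like polarizable continuum model of acetonitrile. Beside it stands a barrier of 19.3 kcal/mol in electronic energy above the complex of the two partners at B3LYP-D3(BJ)/ma-def2-SVP (with p functions on hydrogen) in a conductor-like polarizable continuum model of acetonitrile. The blind forecast of 23.0 kcal/mol for the barrier in electronic energy above the complex of the two partners at B3LYP-D3(BJ)/ma-def2-SVP (with p functions on hydrogen) in a conductor-like polarizable continuum model of acetonitrile came out 3.7 kcal/mol too high.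

Do the two bonds change together or one after the other? The blind forecast that C3-Br5 would change before S4-C3 along the path has the numbers leaning in its favour: the bond orders put C3-Br5 ahead, though not by enough on every measure for a firm call.

And how many stages does the path have? The forecast that the path would run in one stage holds: along the path the bonds change in one stage.

Now watch Br5 beyond the transition state: at 74% of the stretch of the path in which the bonds change the electronic energy at B3LYP-D3(BJ)/ma-def2-SVP (with p functions on hydrogen) in a conductor-like polarizable continuum model of acetonitrile is 13.6 kcal/mol above the complex of the two partners, with S4-C3 at 2.33 Å (bond order 0.62), C3-Br5 at 2.96 Å (0.10).

At 74% of that stretch the path is not yet at its end: the energy there lies 23.0 kcal/mol above the minimum at the product end of the path. The calculation gives a reaction energy of -9.4 kcal/mol in electronic energy between the minima at the two ends of the path at B3LYP-D3(BJ)/ma-def2-SVP (with p functions on hydrogen) in a conductor-like polarizable continuum model of acetonitrile.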